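Notes to self on `COC(=O)c1ccc([C:5]([CH2:8][O:7][CH:3]=[CH2:9])=[CH2:4])cc1>>COC(=O)c1ccc([C:5](=[CH2:8])[CH2:4][CH2:9][CH:3]=[O:7])cc1`: C9-C4 has to form and O7-C8 has to break. Everything else in the step is a shift of double bonds along one chain, so I read the left side atom by atom. C9 is the methylene end of the vinyl group and C3 is its inner carbon, bonded to O7. O7 is the ether oxygen, and its other bond goes to C8, a methylene carbon. C8 is bonded to C5, which carries the aryl ring and a double bond to C4, a second methylene end. So the chain runs C9, C3, O7, C8, C5, C4: six atoms, a double bond at each end, and the bond to be broken in the middle. That makes the left side an allyl vinyl ether, and the step is a Claisen rearrangement. The two ends of the chain, C9 and C4, are the atoms that get joined.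

Now the right side. C3 is an aldehyde carbon there with O7 as its oxygen: C3-O7 rises to a double bond and C9-C3 drops to a single bond. At the other end of the chain C8-C5 rises to a double bond and C5-C4 drops to a single bond. So the methylene end on C5 is now C8, and C4 has become a chain carbon joined to C9. Two methylene groups, C4 and C9, now stand between C5 and the aldehyde carbon. The aryl ring stays on C5 on both sides, and its methyl ester at the para position is untouched: no bond of the ring or the ester changes.

The optimised saddle point has the reacting atoms in a ring of six atoms, a chair. What is left to ask is how high the barrier of this one saddle point stands.

Each number in a solvent rests on single points at the gas-phase geometries, in electronic energy at B3LYP-D3(BJ)/def2-SVP, and is set against the gas phase; the barrier is counted from the minimum at the reactant end of the path; up to 0.5 kcal/mol counts as about the same. The computed step has a barrier of 24.9 kcal/mol in the gas phase. In acetonitrile the conductor-like model lowers the barrier by 0.4 kcal/mol and SMD lowers it by 0.5 kcal/mol: both count as about the same as in the gas phase. In toluene the conductor-like model lowers the barrier by 0.2 kcal/mol and SMD lowers it by 0.6 kcal/mol: the first counts as about the same as in the gas phase. Acetonitrile and toluene leave the barrier about where the other does, 0.2 kcal/mol apart, both in the conductor-like model. By charge is meant the IAO charge. The labelled atoms are the six of the chain as drawn, C3, O7, C8, C5, C4 and C9, and at them C9-C4 forms, O7-C8 breaks, C3-O7 and C8-C5 rise to double bonds, and C9-C3 and C5-C4 drop to single bonds. At the transition state the labelled atoms bear 0.15 e more charge, signs aside, than at the reactant end of the path. In every 100 steps computed alike whose labelled atoms bear over 0.10 e more charge, signs aside, at the transition state, acetonitrile in the conductor-like model lowers the barrier in 64, raises it in 16 and leaves it about the same in 20: this step belongs to the 20 with about the same barrier; in SMD acetonitrile leaves this step's barrier about the same.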